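`C/[N+:5]([O-:1])=[CH:2]/c1ccccc1F.C[C:3]#[C:4]CC#N`

Start with the ring of five atoms in which the bonds change, C2, N5, O1, C3 and C4, and read it off the reaction as drawn: `C/[N+:5]([O-:1])=[CH:2]/c1ccccc1F.C[C:3]#[C:4]CC#N>>C[N:5]1[O:1][C:3](C)=[C:4](CC#N)[C@@H:2]1c1ccccc1F`.

As drawn, from left to right, this step is a 1,3-dipolar cycloaddition of a nitrone to an alkyne.

What can you see in the structures? In the first molecule, N5 carries a methyl group and a formal positive charge, O1 carries a formal negative charge, and C2 bears the fluorophenyl group. In the second molecule, C3 carries a methyl group and C4 carries the cyanomethyl group. Which bonds must change? Two bonds form, C2-C4 and O1-C3. C2-N5 drops to a single bond. C4-C3 is drawn as a triple bond in the alkyne and as a double bond in the product.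

So here is today's question: how high is the saddle point between these two ends? And once you have a number, which number do you mean by the barrier? Does the kind of energy move it? Does the level of theory? Does the medium?

Let us fix a convention: what follows is electronic energy at ωB97M-V/def2-TZVP on geometries from B3LYP-D3(BJ)/def2-SVP in the gas phase, with each barrier counted from the separated molecules, wherever nothing else is named. Here the saddle point carries a barrier of 13.1 kcal/mol at ωB97M-V/def2-TZVP//B3LYP-D3(BJ)/def2-SVP in the gas phase, in electronic energy, above the separated molecules.

Now walk through the kinds of energy, one at a time. What about zero-point energy? With it you have a barrier of 14.0 kcal/mol at ωB97M-V/def2-TZVP//B3LYP-D3(BJ)/def2-SVP in the gas phase, in electronic energy with zero-point energy, above the separated molecules. Go on to enthalpy, and you meet a barrier of 13.5 kcal/mol at ωB97M-V/def2-TZVP//B3LYP-D3(BJ)/def2-SVP in the gas phase, in enthalpy, above the separated molecules. Free energy is next, and there you find a barrier of 27.7 kcal/mol at ωB97M-V/def2-TZVP//B3LYP-D3(BJ)/def2-SVP in the gas phase, in free energy (harmonic, 1 atm), above the separated molecules.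

Then come the low modes. The treatment after Grimme gives each vibration an entropy between that of a harmonic oscillator and that of a free rotor, closer to the rotor the softer the vibration, while zero-point energy and enthalpy stay harmonic. Treated that way, the saddle point has a barrier of 28.4 kcal/mol at ωB97M-V/def2-TZVP//B3LYP-D3(BJ)/def2-SVP in the gas phase, in free energy (low modes after Grimme, 1 atm), above the separated molecules.

What about the standard state? Switch it, and the harmonic treatment gives a barrier of 25.8 kcal/mol at ωB97M-V/def2-TZVP//B3LYP-D3(BJ)/def2-SVP in the gas phase, in free energy (harmonic, 1 M), above the separated molecules. The treatment after Grimme then gives a barrier of 26.5 kcal/mol at ωB97M-V/def2-TZVP//B3LYP-D3(BJ)/def2-SVP in the gas phase, in free energy (low modes after Grimme, 1 M), above the separated molecules.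

Next, keep the geometries and change the method. Keeping the structures of the saddle point and of the minima on both sides as B3LYP-D3(BJ)/def2-SVP gave them, the barrier in electronic energy above the separated molecules in the gas phase is 8.7 kcal/mol at B3LYP-D3(BJ)/def2-SVP, 18.9 kcal/mol at B3LYP/6-31G(d), 10.4 kcal/mol at M06-2X/6-31G(d), 11.1 kcal/mol at ωB97X-D/def2-SVP and 13.1 kcal/mol at ωB97M-V/def2-TZVP. How far does each method sit from the one that made the geometries? Take them in turn. With B3LYP-D3(BJ)/def2-SVP as the reference, B3LYP/6-31G(d)//B3LYP-D3(BJ)/def2-SVP gives a barrier, counted from the separated molecules, that is 10.2 kcal/mol higher, in electronic energy in the gas phase. With B3LYP-D3(BJ)/def2-SVP as the reference, M06-2X/6-31G(d)//B3LYP-D3(BJ)/def2-SVP gives a barrier, counted from the separated molecules, that is 1.7 kcal/mol higher, in electronic energy in the gas phase. With B3LYP-D3(BJ)/def2-SVP as the reference, ωB97X-D/def2-SVP//B3LYP-D3(BJ)/def2-SVP gives a barrier, counted from the separated molecules, that is 2.4 kcal/mol higher, in electronic energy in the gas phase.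

Last, the medium. What does a continuum around the molecules do to this saddle point? Here is the pair for the first solvent. Going from the gas phase to a conductor-like polarizable continuum model of acetonitrile at B3LYP-D3(BJ)/def2-SVP, in electronic energy, raises the barrier, counted from the separated molecules, by 4.6 kcal/mol. Going from the gas phase to the SMD (solvation model based on density) continuum model of acetonitrile at B3LYP-D3(BJ)/def2-SVP, in electronic energy, raises the barrier, counted from the separated molecules, by 5.1 kcal/mol. Now the pair for the second solvent. Going from the gas phase to a conductor-like polarizable continuum model of toluene at B3LYP-D3(BJ)/def2-SVP, in electronic energy, raises the barrier, counted from the separated molecules, by 2.5 kcal/mol. Going from the gas phase to the SMD (solvation model based on density) continuum model of toluene at B3LYP-D3(BJ)/def2-SVP, in electronic energy, raises the barrier, counted from the separated molecules, by 3.6 kcal/mol.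

Where does the step lead? The path ends with a reaction energy of -33.5 kcal/mol at B3LYP-D3(BJ)/def2-SVP in the gas phase, in electronic energy, between the minima at the two ends of the path. The path also ends with a reaction energy of -40.6 kcal/mol at ωB97M-V/def2-TZVP//B3LYP-D3(BJ)/def2-SVP in the gas phase, in electronic energy, between the minima at the two ends of the path.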